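Start from the drawing, where a vinyl group and a methylamino group share one carbon of a three-membered ring and an amino group sits on the neighbouring ring carbon: `C=C[C:5]1([NH:6]C)[CH2:2][CH:1]1N>>C=C[C:5](=[CH2:2])[CH:1](N)[NH:6]C`. The class of this step gathers steps that start from one molecule, drawn from two public data sets and recomputed at one level, in each of which, as here, a carbon-nitrogen bond forms, a carbon-carbon bond breaks, a carbon-nitrogen bond breaks and a carbon-carbon single bond becomes a double bond. Of a structure only the changing bonds, and which of them have an atom in common, decide on membership; 10 non-hydrogen atoms is the largest member's size.

The reactant is a cyclopropane with C1, C2 and C5 as its ring atoms. C5 has no hydrogen: it carries the vinyl group and N6, whose other partners are a methyl group and one hydrogen. C1 carries the amino group and one hydrogen. C2 is the ring's methylene, with two hydrogens and no other group.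

In this step C1-C2 breaks, so the ring opens. N6-C5 breaks and C1-N6 forms. C5-C2 rises to a double bond. At the saddle point the reacting atoms C1, C2, C5 and N6 form a ring of four atoms.

The product `C=C[C:5](=[CH2:2])[CH:1](N)[NH:6]C` is open-chain. New in it are the methylene end on C5, which puts two carbon-carbon double bonds on neighbouring carbons, and a C1 that bears two nitrogens, those of the amino group and the methylamino group.

In this class one molecule passes through the saddle point; its barriers here are measured from the minimum at the reactant end of the path, at B3LYP-D3(BJ)/def2-SVP, gas phase, on that level's own geometries and harmonic frequencies. To the electronic barrier is added the change in zero-point energy, the energy that a molecule's vibrations keep even at absolute zero. A correction of -3.9 kcal/mol leads from this step's barrier of 63.8 kcal/mol in electronic energy to 59.9 kcal/mol with zero-point energy. Counted over 387 of the class's steps, the correction has a median of -2.6 kcal/mol; the middle four fifths reach from -3.4 kcal/mol to -1.6 kcal/mol; the step told here lies under that range. With only the electronic barrier of a further step in hand: take off 2.6 kcal/mol, keep 1.0 kcal/mol as margin; at least four of five counted steps lay inside. Here: 61.2 kcal/mol with the median correction, 59.9 kcal/mol by the calculation: 1.3 kcal/mol apart, outside the margin.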